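On the left of `C[O:5][CH2:3][C@@H:1]1O[CH2:8]1>>C[O:5][CH2:8]O[CH:1]=[CH2:3]`, a methoxy group sits on the methylene carbon C3, and C3 is attached to C1. C1 belongs to a ring closed by one oxygen and the methylene carbon C8. That ring has three members as drawn. The methoxy oxygen O5 is bonded to C3 and has no bond to C8.

Comparing the two sides, O5-C8 forms, C1-C8 breaks, O5-C3 breaks and C3-C1 rises to a double bond. The ring oxygen stays bonded to both C1 and C8. O5 therefore changes partner from C3 to C8, and the ring opens in the same step.

The forecaster reasoned that C1-C8 would be the natural weak point of the molecule. It thought that a stretched ring bond would leave C8 electron-poor, and that the ring oxygen would ease this by lone-pair donation. O5 should then act as the nucleophile and reach C8 while still holding C3. The forecaster concluded that O5-C8 would change before O5-C3 along the path. Ring opening was expected to govern the early motion and oxygen transfer the late motion. The forecaster therefore expected a path of two stages through one saddle point. The transition state should lie central on that path, with the ring bond largely broken and the new oxygen bond forming. The forecaster reasoned that breaking a carbon-carbon bond would set the height of the barrier, with only partial repayment from ring opening and the ring oxygen.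

Turning to the calculation, unless something else is named, an energy here is an electronic energy at B3LYP-D3(BJ)/def2-SVP in the gas phase, and a barrier is counted from the minimum at the reactant end of the path. Bond orders are Wiberg bond orders in the IAO basis. For C1, C8 and O5, 1% into the stretch of the path in which the bonds change, the electronic energy at B3LYP-D3(BJ)/def2-SVP in the gas phase stands at 36.9 kcal/mol above the minimum at the reactant end of the path; O5-C8 is 2.43 Å long (bond order 0.03), C1-C8 is 1.73 Å long (0.90), O5-C3 is 1.43 Å long (0.94).

Where does the transition state lie? The transition state lies at 48% of the stretch of the path in which the bonds change. The blind forecast that the transition state would be central holds: the three forming and breaking bonds have made 43% of their change in bond order at the transition state, on average: by that measure (under 40% early, over 60% late) it is central; where it lies on the way, in per cent of the stretch, is another measure.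

The climb to that saddle point comes out as a barrier of 77.8 kcal/mol in electronic energy above the minimum at the reactant end of the path at ωB97M-V/def2-TZVP//B3LYP-D3(BJ)/def2-SVP in the gas phase. The path's own profile has a barrier of 73.3 kcal/mol in electronic energy above the minimum at the reactant end of the path at B3LYP-D3(BJ)/def2-SVP in the gas phase. The blind forecast of 52.0 kcal/mol for the barrier in electronic energy above the minimum at the reactant end of the path at B3LYP-D3(BJ)/def2-SVP in the gas phase was 21.3 kcal/mol too low.

Do the bonds change together or one after the other? Along the path C1-C8 changes before O5-C8. For the three bonds in turn, C1-C8 is half changed at 33% of the stretch of the path in which the bonds change, O5-C8 is half changed at 63% of that stretch, and O5-C3 is half changed at 66% of that stretch. As to the two bonds at O5, the blind forecast that O5-C8 would change before O5-C3 along the path stays open: the calculation does not settle it. The forecast that the path would run in two stages does not hold: along the path the bonds change in one stage.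

Then O5 and C8 are the atoms to look at: 51% into the stretch of the path in which the bonds change, the electronic energy at B3LYP-D3(BJ)/def2-SVP in the gas phase stands at 73.1 kcal/mol above the minimum at the reactant end of the path; O5-C8 is 2.09 Å long (bond order 0.33), C1-C8 is 2.23 Å long (0.17), O5-C3 is 1.56 Å long (0.73). At 51% of that stretch the path is not yet at its end: the energy there lies 85.7 kcal/mol above the minimum at the product end of the path. The step has a -12.6 kcal/mol reaction energy in electronic energy between the minima at the two ends of the path at B3LYP-D3(BJ)/def2-SVP in the gas phase.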